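`C[S@@:8]([S:2][CH3:4])=[O:1]`

A ring of five atoms, H4, C4, S2, S8 and O1, carries the bond changes at the saddle point of the step `C[S@@:8]([S:2][CH3:4])=[O:1]>>[CH2:4]=[S:2].C[S:8][OH:1]`. On the left, S8 is bonded to a methyl group, to O1 and to S2, while S2 is bonded to the methyl carbon C4, and C4 bears H4. On the right, the drawing has two molecules, `[CH2:4]=[S:2]` and `C[S:8][OH:1]`. Reading one side against the other, H4-C4 breaks, H4-O1 forms and S2-S8 breaks. In the same step C4-S2 rises to a double bond and S8-O1 drops to a single bond. As drawn, from left to right, this step is a syn elimination of a thiosulfinate over five centres, giving a thiocarbonyl compound and a sulfenic acid.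

The saddle point and the minima on both sides were optimised at B3LYP-D3(BJ)/def2-SVP, and every other level named below is a single point on those structures. Three questions are open. How high is the barrier to this change? What reaction energy belongs to it? By how much do these two numbers differ from one level to the next?

Throughout, barriers are counted from the reactant at its lowest located minimum; unless something else is named they are given in electronic energy, in the gas phase, at B3LYP-D3(BJ)/def2-SVP. The calculation has a 17.1 kcal/mol barrier in electronic energy above the reactant at its lowest located minimum at B3LYP-D3(BJ)/def2-SVP in the gas phase for this step. Its two sides are separated by a reaction energy in electronic energy between the separate, relaxed molecules of the two sides at B3LYP-D3(BJ)/def2-SVP in the gas phase that comes to 21.3 kcal/mol.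

The same structures now serve for the single points. The first of them assigns the step a 21.6 kcal/mol barrier in electronic energy above the reactant at its lowest located minimum at B3LYP/6-31G(d)//B3LYP-D3(BJ)/def2-SVP in the gas phase. For the two sides, the computed value is a reaction energy in electronic energy between the separate, relaxed molecules of the two sides at B3LYP/6-31G(d)//B3LYP-D3(BJ)/def2-SVP in the gas phase that comes to 18.6 kcal/mol. In electronic energy in the gas phase, the change from B3LYP-D3(BJ)/def2-SVP to B3LYP/6-31G(d)//B3LYP-D3(BJ)/def2-SVP raises the barrier, counted from the reactant at its lowest located minimum, by 4.5 kcal/mol.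

Two single points with a second functional come next. The first of this pair has a 22.1 kcal/mol barrier in electronic energy above the reactant at its lowest located minimum at M06-2X/6-31G(d)//B3LYP-D3(BJ)/def2-SVP in the gas phase. Its two sides are set apart by a reaction energy in electronic energy between the separate, relaxed molecules of the two sides at M06-2X/6-31G(d)//B3LYP-D3(BJ)/def2-SVP in the gas phase that comes to 19.3 kcal/mol. In electronic energy in the gas phase, the change from B3LYP-D3(BJ)/def2-SVP to M06-2X/6-31G(d)//B3LYP-D3(BJ)/def2-SVP raises the barrier, counted from the reactant at its lowest located minimum, by 5.0 kcal/mol.

The second of this pair carries a 26.1 kcal/mol barrier in electronic energy above the reactant at its lowest located minimum at M06-2X/def2-TZVP//B3LYP-D3(BJ)/def2-SVP in the gas phase. Beside it stands a reaction energy in electronic energy between the separate, relaxed molecules of the two sides at M06-2X/def2-TZVP//B3LYP-D3(BJ)/def2-SVP in the gas phase that comes to 25.1 kcal/mol. In electronic energy in the gas phase, the change from B3LYP-D3(BJ)/def2-SVP to M06-2X/def2-TZVP//B3LYP-D3(BJ)/def2-SVP raises the barrier, counted from the reactant at its lowest located minimum, by 9.0 kcal/mol.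

Two single points with a third functional remain. The first of these assigns the step a 17.7 kcal/mol barrier in electronic energy above the reactant at its lowest located minimum at PBE0-D3(BJ)/def2-SVP//B3LYP-D3(BJ)/def2-SVP in the gas phase. The two sides of the step show a reaction energy in electronic energy between the separate, relaxed molecules of the two sides at PBE0-D3(BJ)/def2-SVP//B3LYP-D3(BJ)/def2-SVP in the gas phase that comes to 24.5 kcal/mol. In electronic energy in the gas phase, the change from B3LYP-D3(BJ)/def2-SVP to PBE0-D3(BJ)/def2-SVP//B3LYP-D3(BJ)/def2-SVP moves the barrier, counted from the reactant at its lowest located minimum, by 0.6 kcal/mol, which counts as about the same.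

For the saddle point the last single point returns a 25.8 kcal/mol barrier in electronic energy above the reactant at its lowest located minimum at PBE0-D3(BJ)/def2-TZVP//B3LYP-D3(BJ)/def2-SVP in the gas phase. The two sides are separated by a reaction energy in electronic energy between the separate, relaxed molecules of the two sides at PBE0-D3(BJ)/def2-TZVP//B3LYP-D3(BJ)/def2-SVP in the gas phase that comes to 33.2 kcal/mol. In electronic energy in the gas phase, the change from B3LYP-D3(BJ)/def2-SVP to PBE0-D3(BJ)/def2-TZVP//B3LYP-D3(BJ)/def2-SVP raises the barrier, counted from the reactant at its lowest located minimum, by 8.7 kcal/mol.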